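Question: for the reaction `Clc1cccc([N:8]=[N+:9]=[N-:6])c1.FC(F)(F)OC[C:4]#[CH:2]>>FC(F)(F)OC[c:4]1[n:8](-c2cccc(Cl)c2)[n:9][n:6][cH:2]1`, how high is the barrier, how long are the two forming bonds at the transition state, and where along the path does that transition state sit?

On seeing the two structures, the forecaster reasoned that the chlorine meta to the azide and the fluorinated ether group on the alkyne would each pull electron density only weakly. It thought that neither group would polarise the reaction strongly.

As drawn, from left to right, this step is a 1,3-dipolar cycloaddition of an azide to an alkyne.

Partner A is `[N-:6]=[N+:9]=[N:8]c1cccc(Cl)c1`, which bears N6, N8 and N9, and partner B is `[CH:2]#[C:4]COC(F)(F)F`, which bears C2 and C4. The drawn product holds a five-membered ring. In that product N8 bears the aryl ring with its chlorine, C4 bears the side chain ending in the trifluoromethoxy group, and C2 bears a hydrogen. The new bonds are N8-C4 and N6-C2.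

The forecaster concluded that neither substituent would bring the barrier down, and it guessed a barrier at the level of an uncatalysed reaction. It reasoned that the aryl group on N8 would be brought toward the substituted carbon C4, and that this would add a further penalty to the climb.

The forecaster then turned to the lengths. It mistook N6 for the more nucleophilic end of the azide, which is in fact the aryl-bearing N8, and reasoned that C2 would be the more accessible alkyne carbon. It expected N6-C2 to be the shorter forming bond at the saddle point and N8-C4 to be the longer. The forecaster pictured both forming bonds as still long and the azide as only partly bent. It concluded that the geometry would lie between reactants and product. A saddle point of that kind should be central.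

Now the structure itself. The optimised transition state has a single imaginary frequency of 426i cm-1. Within that mode, N8-C4 makes up 32% of the stretching of the two forming bonds in the imaginary mode, and N6-C2 makes up 68% of the stretching of the two forming bonds in the imaginary mode.

Take the bond closing between N8 and C4: the optimised structure has an N8-C4 distance of 2.27 Å at the transition state. The forecast of 2.33 Å for N8-C4 proved 0.06 Å too long, which counts as a hit.

At the other end of the azide, the same structure has an N6-C2 distance of 2.06 Å. The forecast of 2.17 Å for N6-C2 proved 0.11 Å too long, which counts as a hit.

For scale, the finished ring has an N8-C4 distance of 1.37 Å at the product end of the path and an N6-C2 distance of 1.36 Å.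

How far have the bonds come at the saddle point? Bond orders are Wiberg bond orders in the IAO basis and charges are IAO charges, at B3LYP-D3(BJ)/def2-SVP. The forming bonds stand at an N8-C4 bond order of 0.25 at the transition state and an N6-C2 bond order of 0.35. Inside the partners, the azide and the alkyne show an N9-N6 bond order of 2.10 and a C4-C2 bond order of 2.51. N8-C4 has made 20% of its change in bond order, and N6-C2 has made 26% of its change in bond order. The two forming bonds have made 23% of their change in bond order on average. The pair of forming bonds has a synchronicity of 0.88 at the transition state. The blind forecast that the transition state would be central does not hold: the saddle point is early. Along the path the bonds change in one stage.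

Charge on the two partners at this point is the next question. The calculation has a net charge of -0.01 e on partner A at the transition state and a net charge of 0.01 e on partner B at the transition state.

That leaves the energies. Energies are given in electronic energy at ωB97M-V/def2-TZVP//B3LYP-D3(BJ)/def2-SVP in the gas phase and a barrier is counted from the separated molecules, unless something else is named. The step as a whole comes with a reaction energy of -73.4 kcal/mol between the separate, relaxed molecules of the two sides, in electronic energy at ωB97M-V/def2-TZVP//B3LYP-D3(BJ)/def2-SVP in the gas phase.

The orbitals of the separate molecules come next. Partner A has the HOMO of partner A at -6.6 eV at B3LYP-D3(BJ)/def2-SVP and the LUMO of partner A at -1.3 eV at B3LYP-D3(BJ)/def2-SVP. Partner B has the HOMO of partner B at -8.0 eV at B3LYP-D3(BJ)/def2-SVP and the LUMO of partner B at 0.0 eV at B3LYP-D3(BJ)/def2-SVP. The gap from the HOMO of partner A to the LUMO of partner B at B3LYP-D3(BJ)/def2-SVP, 6.6 eV, and the gap from the HOMO of partner B to the LUMO of partner A at B3LYP-D3(BJ)/def2-SVP, 6.6 eV, are about the same.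

The cost of bending the two molecules into their shapes at the saddle point can be split off from what they gain on meeting. The electronic distortion energy of partner B at B3LYP-D3(BJ)/def2-SVP in the gas phase, 9.6 kcal/mol, is smaller than that of partner A, 19.0 kcal/mol. The 19.0 kcal/mol of electronic energy to distort partner A, the 9.6 kcal/mol of electronic energy to distort partner B and the electronic interaction energy of -17.1 kcal/mol between them add up to the barrier of 11.5 kcal/mol in electronic energy above the separated molecules at B3LYP-D3(BJ)/def2-SVP in the gas phase.

The main question remains, and its answer is a barrier that comes to 18.1 kcal/mol above the separated molecules, in electronic energy at ωB97M-V/def2-TZVP//B3LYP-D3(BJ)/def2-SVP in the gas phase. The blind forecast of 26.5 kcal/mol for the barrier in electronic energy above the separated molecules at ωB97M-V/def2-TZVP//B3LYP-D3(BJ)/def2-SVP in the gas phase proved 8.4 kcal/mol too high.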